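Two formate esters stand side by side, `[CH3:7][C@@H:5]([O:8][CH:6]=[O:3])c1ccco1` and `CC(=O)c1ccc([C@@H:5]([CH3:7])[O:8][CH:6]=[O:3])cc1`. In each, C5 bears the ester oxygen O8, the methyl carbon C7 and a ring group. O8 is joined to C6, C6 carries the carbonyl oxygen O3, and H7 sits on C7. The reaction as drawn for the first ester is `c1coc([C@@H:5]([CH3:7])[O:8][CH:6]=[O:3])c1>>c1coc([CH:5]=[CH2:7])c1.[O:8]=[CH:6][OH:3]`.

Which bonds have to change? H7-C7 breaks, H7-O3 forms and C5-O8 breaks. C7-C5 rises to a double bond, O8-C6 rises to a double bond and C6-O3 drops to a single bond. C5, C7, H7, O3, C6 and O8 form a ring of six atoms at the transition state.

What has been changed? One group, the one on C5: a 2-furyl ring in one member, a 4-acetylphenyl ring in the other. It stands directly on an atom that loses a bond.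

What should that group do to the barrier? The forecaster reasoned that C5 would carry a growing partial positive charge in the transition state. It argued that a group donating into C5 should lower the barrier and that a withdrawing group should raise it. The 2-furyl ring was thought to donate strongly through its ring oxygen. The acetyl group was thought to pull density out of its phenyl ring. The forecaster expected the 2-furyl member to have the lower barrier, with a gap typical of swapping a donating aryl group for a withdrawing one.

What follows is electronic energy at ωB97M-V/def2-TZVP on geometries from B3LYP-D3(BJ)/def2-SVP in the gas phase wherever nothing else is named, with each barrier counted from the reactant at its lowest located minimum. The blind forecast that the 2-furyl member would have the lower barrier holds: the barrier in electronic energy above the reactant at its lowest located minimum at ωB97M-V/def2-TZVP//B3LYP-D3(BJ)/def2-SVP in the gas phase for the 4-acetylphenyl member, 50.2 kcal/mol, is higher than that for the 2-furyl member, 47.2 kcal/mol. As to the distance between the two members, the blind forecast of 3.0 kcal/mol for the gap by which the 2-furyl member would lie below the other, both barriers taken in electronic energy above the reactant at its lowest located minimum at ωB97M-V/def2-TZVP//B3LYP-D3(BJ)/def2-SVP in the gas phase, came out exactly right, which counts as a hit. In the calculation, the barrier in electronic energy above the reactant at its lowest located minimum at ωB97M-V/def2-TZVP//B3LYP-D3(BJ)/def2-SVP in the gas phase of the 2-furyl member lies 3.0 kcal/mol below that of the 4-acetylphenyl member.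

What do the two transition states look like? For this question, charges are IAO charges and bond orders are Wiberg bond orders in the IAO basis, at B3LYP-D3(BJ)/def2-SVP. The group stands on C5. The next bond to ask about is C5-O8. At the transition state of the 2-furyl member, C5-O8 is further along than H7-O3, and C5-O8 is further along than H7-C7 at the transition state of the 2-furyl member. At the transition state of the 4-acetylphenyl member, H7-O3 is less advanced than C5-O8, and at the transition state of the 4-acetylphenyl member, H7-C7 is less advanced than C5-O8.

What of the hydrogen on its way from C7 to O3? Here the two members are about the same in the mean share of their change in bond order that the three forming and breaking bonds have made, the charge on H7, the charge on C7 and the charge on O3, all at the transition state. Along the path, the transition state is central in both members.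

What sits on the two ends of C5-O8? At these atoms, the charge on C5 at the transition state of the 4-acetylphenyl member, 0.10 e, is more positive than that at the transition state of the 2-furyl member, 0.07 e, and the charge on O8 at the transition state of the 4-acetylphenyl member, -0.50 e, is more positive than that at the transition state of the 2-furyl member, -0.53 e.

How evenly do the bonds change? The synchronicity at the transition state of the 4-acetylphenyl member, 0.81, is larger than that at the transition state of the 2-furyl member, 0.73.

Where does the step end? The reaction energy in electronic energy between the separate, relaxed molecules of the two sides at ωB97M-V/def2-TZVP//B3LYP-D3(BJ)/def2-SVP in the gas phase for the 2-furyl member, 16.4 kcal/mol, is lower than that for the 4-acetylphenyl member, 18.1 kcal/mol.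

How far does the effect hang on the level? The barrier in electronic energy above the reactant at its lowest located minimum at B3LYP-D3(BJ)/def2-SVP in the gas phase for the 2-furyl member, 39.9 kcal/mol, is lower than that for the 4-acetylphenyl member, 43.8 kcal/mol.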